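In `CC(C)[C:8]1=[CH:7][C@H:1]2[N:6]=[N:4][C@:5]1(C)[N:11]=[N:10]2>>CC(C)[c:8]1[c:5](C)[n:4][n:6][cH:1][cH:7]1.[N:10]#[N:11]`, the bonds that have to break are C5-N11 and N10-C1, and no pair of atoms unbonded on the left is joined on the right. As drawn, from left to right, this step is a retro-Diels-Alder loss of dinitrogen from the bicyclic adduct of an azine and an alkyne. The reactant is a bicycle with C1 and C5 as its bridgeheads, spanned by three bridges of two atoms each: C7 and C8, N6 and N4, N10 and N11, each pair joined by a double bond. Any two of the bridges make a six-membered ring with the bridgeheads. C1 carries a hydrogen and C5 a methyl group; C8 carries an isopropyl group and C7 a hydrogen. There are two products. One is dinitrogen, made of N10 and N11, whose bond rises to a triple bond. The other is a pyridazine, the six-membered ring of C1, C7, C8, C5, N4 and N6, with its two nitrogens as neighbours. In that ring C5-N4, C5-C8, C1-N6 and C1-C7, drawn single on the left, gain double-bond character; N6-N4 and C8-C7, drawn double there, are drawn on the right as ring bonds of that same kind. The comparison is of electronic energies in the gas phase; a reaction energy is the difference between the separate, relaxed molecules of the two sides; the geometries come from B3LYP-D3(BJ)/def2-SVP and stay the same at both levels. For this step the calculation gives a reaction energy of -62.9 kcal/mol at M06-2X/def2-TZVP and of -61.0 kcal/mol at ωB97M-V/def2-TZVP, a shift of +1.9 kcal/mol. Within the class, over 54 counted steps, the median shift is +2.0 kcal/mol, with eight of ten between +1.7 kcal/mol and +2.2 kcal/mol; among those counted, this step lies inside that span. For a further step of this class, add 2.0 kcal/mol to its reaction energy at M06-2X/def2-TZVP to estimate the one at ωB97M-V/def2-TZVP, with a margin of 0.3 kcal/mol (how far that span reaches from its median); such a margin covers the move from one level to the other and says nothing of the error left at the second. This step by the rule: -62.9 kcal/mol plus 2.0 kcal/mol comes to -60.9 kcal/mol; at ωB97M-V/def2-TZVP the calculation gives -61.0 kcal/mol, 0.1 kcal/mol away, inside the margin; if the 2.0 kcal/mol is left out, the gap comes to 1.9 kcal/mol.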